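`O=[C:2]=[C:3](Cl)Cl.Cl[C:5]#[CH:7]`

C3-C7 and C2-C5 are the bonds to be made in `O=[C:2]=[C:3](Cl)Cl.Cl[C:5]#[CH:7]>>O=[C:2]1[C:3](Cl)(Cl)[CH:7]=[C:5]1Cl`, and no bond between two atoms is broken. As drawn, from left to right, this step is a [2+2] cycloaddition of a ketene with an alkyne to a cyclobutenone. The ketene `O=[C:2]=[C:3](Cl)Cl` supplies C2 and C3, joined by a double bond, and the alkyne `[CH:7]#[C:5]Cl` supplies C5 and C7, joined by a triple bond. Two chlorine atoms sit on C3 and the carbonyl oxygen on C2; one chlorine atom sits on C5 and one hydrogen atom on C7. The new bond from C3 reaches the hydrogen-bearing carbon of the alkyne, and the new bond from C2 reaches its chlorine-bearing carbon. C3-C2 drops to a single bond, and C5-C7 drops to a double bond. The right-hand side holds one molecule, the cyclobutenone `O=[C:2]1[C:5](Cl)=[CH:7][C:3]1(Cl)Cl`, with a four-membered ring. Each molecule on the left contributes two ring carbons. In the product, C3 is a ring carbon with four single bonds, and C5 and C7 are the alkene carbons of the ring. Both reaction energies are taken between the separate, relaxed molecules of the two sides, the reactant side's energy being taken off the product side's; the class is one in which two molecules become one; a single level serves throughout, B3LYP-D3(BJ)/def2-SVP in the gas phase, for geometries and harmonic frequencies too. For this step the calculation gives a reaction energy of -61.9 kcal/mol in electronic energy and of -58.6 kcal/mol with zero-point energy: its correction is +3.3 kcal/mol. Zero-point energy is what vibrations hold even at absolute zero; where two molecules join, part of their translation and rotation turns into new vibrations, which add to the product side's zero-point energy. Across all classes, over 22,029 computed steps in which two molecules become one (none larger than 28 non-hydrogen atoms), the corrections centre on a median of +4.5 kcal/mol, with four in five between +3.4 kcal/mol and +5.6 kcal/mol; a step of an unknown class can go by this: add 4.5 kcal/mol to its electronic reaction energy, give or take 1.1 kcal/mol. That margin comes from the classes counted, most of them cycloadditions, and holds less often outside them. +4.0 kcal/mol is the median correction of 76 counted steps of this one class; four in five of them lie from +3.5 kcal/mol to +5.2 kcal/mol; the step told here stands under that range. For a further step of the class: add 4.0 kcal/mol to its electronic reaction energy to obtain the one with zero-point energy; margin 1.2 kcal/mol (how far that range reaches from its median); such a margin covers the correction alone and says nothing of how accurate either reaction energy is. On this step, by the count of molecules alone, -61.9 kcal/mol plus 4.5 kcal/mol gives -57.4 kcal/mol, 1.2 kcal/mol from the computed -58.6 kcal/mol: outside the count's margin of 1.1 kcal/mol. With the class known, -61.9 kcal/mol plus 4.0 kcal/mol comes to -57.9 kcal/mol, which leaves 0.7 kcal/mol to the computed -58.6 kcal/mol, inside the class's margin of 1.2 kcal/mol; here the class's rule comes nearer; since the class's margin is the longer side of the class's range, a step beyond the end nearer the median can still lie inside that margin.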